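The reactants in `C1C[N+:8]([O-:2])=[CH:4]C1.C/[N:5]=[CH:9]/CC(F)(F)F>>C[N:5]1[C@@H:4]2CCC[N:8]2[O:2][C@H:9]1CC(F)(F)F` bring their reacting atoms into the step with different neighbours. In `C1C[N+:8]([O-:2])=[CH:4]C1`, the five-membered ring holds N8, which carries a formal positive charge, bears the formally negative O2 and is double-bonded to C4. C4 carries one hydrogen, and a ring methylene is its other carbon neighbour. In `C/[N:5]=[CH:9]/CC(F)(F)F`, N5 carries a methyl group, while C9 carries one hydrogen and a methylene that leads on to the trifluoromethyl group. The step drawn here, read from left to right, is a 1,3-dipolar cycloaddition of a nitrone to an imine.

Two bonds form, C4-N5 and O2-C9. C4-N8 drops to a single bond, and so does N5-C9. O2 and N8 stay joined in the drawn product, where C4, N5, C9, O2 and N8 make up a new five-membered ring. N5 keeps its methyl group there, and C9 keeps its methylene and trifluoromethyl group. At the transition state the reacting atoms form a ring of five atoms, and the arrangement is endo, with the methyl group on N5 pointing to the side of N8.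

How high does this saddle point lie? What becomes of that height when the same geometries are treated at other levels, or in a continuum medium? And where does the step end in energy?

For the numbers ahead, the level is ωB97M-V/def2-TZVP//B3LYP-D3(BJ)/def2-SVP in the gas phase, the energies are given in electronic energy and a barrier is counted from the separated molecules, unless something else is named. For this saddle point the calculation finds an 8.3 kcal/mol barrier above the separated molecules, in electronic energy at ωB97M-V/def2-TZVP//B3LYP-D3(BJ)/def2-SVP in the gas phase.

The geometries can stay as they are while the energy evaluation changes. With the saddle point and the minima on both sides kept as optimised at B3LYP-D3(BJ)/def2-SVP, the barrier in electronic energy above the separated molecules in the gas phase comes to 5.1 kcal/mol at B3LYP-D3(BJ)/def2-SVP, 7.4 kcal/mol at M06-2X/6-311+G(d,p), 8.0 kcal/mol at PBE0-D3(BJ)/def2-TZVP, 6.0 kcal/mol at ωB97X-D/def2-SVP and 8.3 kcal/mol at ωB97M-V/def2-TZVP.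

How far does each level stand from that of the geometry itself? In one comparison, with B3LYP-D3(BJ)/def2-SVP as the reference, M06-2X/6-311+G(d,p)//B3LYP-D3(BJ)/def2-SVP gives a barrier, counted from the separated molecules, that is 2.3 kcal/mol higher, in electronic energy in the gas phase. In a second comparison, with B3LYP-D3(BJ)/def2-SVP as the reference, PBE0-D3(BJ)/def2-TZVP//B3LYP-D3(BJ)/def2-SVP gives a barrier, counted from the separated molecules, that is 2.9 kcal/mol higher, in electronic energy in the gas phase. In a third comparison, with B3LYP-D3(BJ)/def2-SVP as the reference, ωB97X-D/def2-SVP//B3LYP-D3(BJ)/def2-SVP moves the barrier, counted from the separated molecules, by no more than 0.9 kcal/mol, in electronic energy in the gas phase: the two values count as about the same.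

The remaining variation is the medium, with two continuum models for each of two solvents. For the first solvent, at B3LYP-D3(BJ)/def2-SVP, in electronic energy, a conductor-like polarizable continuum model of acetonitrile in place of the gas phase raises the barrier, counted from the separated molecules, by 3.4 kcal/mol. With the other model of that solvent, at B3LYP-D3(BJ)/def2-SVP, in electronic energy, the SMD (solvation model based on density) continuum model of acetonitrile in place of the gas phase raises the barrier, counted from the separated molecules, by 2.8 kcal/mol. For the second solvent, at B3LYP-D3(BJ)/def2-SVP, in electronic energy, a conductor-like polarizable continuum model of toluene in place of the gas phase raises the barrier, counted from the separated molecules, by 1.8 kcal/mol. With its other model, at B3LYP-D3(BJ)/def2-SVP, in electronic energy, the SMD (solvation model based on density) continuum model of toluene in place of the gas phase raises the barrier, counted from the separated molecules, by 2.0 kcal/mol.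

The last question is where the step leads. The path has a -9.9 kcal/mol reaction energy between the minima at the two ends of the path, in electronic energy at B3LYP-D3(BJ)/def2-SVP in the gas phase. The path has a -15.5 kcal/mol reaction energy between the minima at the two ends of the path, in electronic energy at ωB97M-V/def2-TZVP//B3LYP-D3(BJ)/def2-SVP in the gas phase.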